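Same two molecules, two ways to join them. I have the azide `CC(C)(C)[N:9]=[N+:1]=[N-:2]` and the alkene `COC[CH:3]=[CH2:8]`. The azide carries its tert-butyl group on N9. N1 is the middle nitrogen and N2 is the free end. The alkene has the methoxymethyl group on C3. C8 is the plain methylene end.

Either way a ring of five atoms closes, and N1 ends up between N9 and N2 in it. What differs is which carbon meets which nitrogen. I write down one orientation: `CC(C)(C)[N:9]=[N+:1]=[N-:2].COC[CH:3]=[CH2:8]>>COC[C@H:3]1[N:2]=[N:1][N:9](C(C)(C)C)[CH2:8]1`. Here N9-C8 forms and N2-C3 forms. I call this the substituted carbon at terminal nitrogen path, and it gives `COC[C@@H]1CN(C(C)(C)C)N=N1`. Then I turn the alkene round: `CC(C)(C)[N:9]=[N+:1]=[N-:2].COC[CH:3]=[CH2:8]>>COC[C@H:3]1[N:9](C(C)(C)C)[N:1]=[N:2][CH2:8]1`. Now N9-C3 forms and N2-C8 forms. This is the substituted carbon at substituted nitrogen path, and it gives `COC[C@@H]1CN=NN1C(C)(C)C`. In this product the tert-butyl group and the methoxymethyl group stand on neighbouring ring atoms. In the other product the methylene carbon lies between their bearing atoms.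

I set my questions. How long are the two new bonds at each saddle point? Do they advance evenly? How high is each barrier? How do the two products compare in energy?

I start with the geometry of the terminal nitrogen path. In the optimised saddle point, N9-C8 at the transition state of the substituted carbon at terminal nitrogen path, 2.15 Å, and N2-C3, 2.15 Å, are about the same. Before I speak of progress I fix my terms: by bond order is meant the Wiberg bond order in the IAO basis, by charge the IAO charge, at B3LYP-D3(BJ)/def2-SVP. On progress, N2-C3 and N9-C8 are about equally far along at the transition state of the substituted carbon at terminal nitrogen path.

Now the substituted nitrogen path. There, N9-C3 at the transition state of the substituted carbon at substituted nitrogen path, 2.17 Å, is longer than N2-C8, 2.08 Å. I leave the progress of these two bonds open.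

Where on the way from reactants to product do the saddle points lie? The calculation finds that the transition state is early in both paths.

Next I look at the charges. On the nitrogen side, the two paths are about the same in the charge on N9 and the charge on N2, all at the transition state. The carbons remain. One saddle point has C8 with a charge of -0.24 e at the transition state of the substituted carbon at terminal nitrogen path and C3 with a charge of -0.16 e. The other saddle point has C3 with a charge of -0.09 e at the transition state of the substituted carbon at substituted nitrogen path and C8 with a charge of -0.30 e. I note these values and move on.

Now I need energies, and a convention comes with them: unless something else is named, an energy here is an electronic energy at ωB97M-V/def2-TZVP on geometries from B3LYP-D3(BJ)/def2-SVP in the gas phase, and a barrier is counted from the separated molecules. From the common zero, the barrier in electronic energy above the separated molecules at ωB97M-V/def2-TZVP//B3LYP-D3(BJ)/def2-SVP in the gas phase on the substituted carbon at substituted nitrogen path, 19.5 kcal/mol, and that on the substituted carbon at terminal nitrogen path, 19.8 kcal/mol, are about the same. As for the gap, the barrier in electronic energy above the separated molecules at ωB97M-V/def2-TZVP//B3LYP-D3(BJ)/def2-SVP in the gas phase of the substituted carbon at terminal nitrogen path and that of the substituted carbon at substituted nitrogen path lie 0.3 kcal/mol apart, which counts as about the same.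

What about the products? Computed for both sides, the reaction energy in electronic energy between the separate, relaxed molecules of the two sides at ωB97M-V/def2-TZVP//B3LYP-D3(BJ)/def2-SVP in the gas phase on the substituted carbon at substituted nitrogen path, -29.5 kcal/mol, and that on the substituted carbon at terminal nitrogen path, -30.0 kcal/mol, are about the same.

One check is left: the barriers at the level of the geometries themselves. There, the barrier in electronic energy above the separated molecules at B3LYP-D3(BJ)/def2-SVP in the gas phase on the substituted carbon at terminal nitrogen path, 14.3 kcal/mol, is higher than that on the substituted carbon at substituted nitrogen path, 12.3 kcal/mol.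

I commit to the verdict on the fork: the substituted carbon at substituted nitrogen path and the substituted carbon at terminal nitrogen path lie too close to name a winner.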